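`c1ccc(O/[CH:1]=[CH:7]/[O:8][CH2:2][C:9]#[CH:6])cc1>>c1ccc(O[C@@H:1]([CH:6]=[C:9]=[CH2:2])[CH:7]=[O:8])cc1`

`Brc1ccc(/[CH:1]=[CH:7]/[O:8][CH2:2][C:9]#[CH:6])cc1>>Brc1ccc([C@H:1]([CH:6]=[C:9]=[CH2:2])[CH:7]=[O:8])cc1`

The two reactions shown share their class: either one, taken from left to right as drawn, is a propargyl Claisen-type [3,3]-sigmatropic rearrangement to an allene.

The phenoxy member and the 4-bromophenyl member share one chain of atoms: C1 doubly bonded to C7, C7 joined to O8, O8 joined to the methylene carbon C2, and C2 joined to C9, which is triply bonded to the terminal carbon C6. That chain makes up each left-hand side. Each right-hand side is an aldehyde with O8 as its carbonyl oxygen on C7, and C1 now bears C7 and an allene that runs C6, C9, C2, with C2 as its methylene end. The bond changes are the same for both members. C1-C6 is a new bond, and O8-C2 is lost. C7-O8 rises to a double bond, and C2-C9 rises to a double bond. C1-C7 drops to a single bond, and C9-C6 drops to a double bond. The one group that is changed sits directly on C1, on both sides of each reaction, and C1 is an atom whose bonds change. In the phenoxy member, that group is bonded to C1 through its oxygen. In the 4-bromophenyl member, it is bonded to C1 through a ring carbon, and the bromine stands on the ring carbon opposite.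

The four reaction energies are electronic energies, computed for the gas phase; which member has the lower, that is the more negative, reaction energy is said only for differences above 1.0 kcal/mol; the same structures, those optimised at B3LYP-D3(BJ)/def2-SVP, are used at both levels; right-hand side less left-hand side, taken between the reactant and the product, each at its lowest located minimum: that is either member's reaction energy. The phenoxy member's reaction energy at B3LYP/def2-SVP amounts to -22.5 kcal/mol, the 4-bromophenyl member's to -17.1 kcal/mol, so that the phenoxy member lies 5.4 kcal/mol lower. The reaction energies at B3LYP-D3(BJ)/def2-SVP are -25.3 kcal/mol (the phenoxy member) and -19.5 kcal/mol (the 4-bromophenyl member), so that the phenoxy member lies 5.8 kcal/mol lower. On paper, the 4-bromophenyl member's reaction forwards and the phenoxy member's backwards add up to an exchange, whose energy is the 4-bromophenyl member's reaction energy less the phenoxy member's. On going from B3LYP/def2-SVP to B3LYP-D3(BJ)/def2-SVP the reaction energy of the phenoxy member shifts by -2.8 kcal/mol, the one of the 4-bromophenyl member by -2.4 kcal/mol; that takes the difference from +5.4 kcal/mol to +5.8 kcal/mol: a change of 0.4 kcal/mol. The count for this class covers 79 pairs built from 54 reactions: a reaction energy shifts by 1.9 kcal/mol in the median, a difference by 0.8 kcal/mol (sizes only); eight in ten differences change by 1.5 kcal/mol at most; for the 72 pairs that can be ranked at B3LYP/def2-SVP, the ranking at B3LYP-D3(BJ)/def2-SVP is the same in 67, reversed in none and too close to call in 5; this pair was itself counted. If a further pair from the class is to be judged, no correction is applied: the difference at B3LYP/def2-SVP is taken over at B3LYP-D3(BJ)/def2-SVP, and eight times out of ten that misses by 1.5 kcal/mol or less; in 67 of the 72 ranked pairs the lower member stays the same; the 0.8 kcal/mol of a difference compares with 1.9 kcal/mol for a reaction energy on its own: at least double; what is measured is the change of level, not the error of either level. Carried over unchanged, this pair's difference would be off by 0.4 kcal/mol, within the 1.5 kcal/mol allowed; the phenoxy member stays the lower member, at B3LYP/def2-SVP and at B3LYP-D3(BJ)/def2-SVP.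

How often such an estimate holds was counted on some computed cases of the class; for further cases it may hold less often.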